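At the reactant end of the path stands the left-hand structure of `CC(C)O[C@H:4]1[CH:5]=[CH:1][O:7]1>>CC(C)O/[CH:4]=[CH:5]/[CH:1]=[O:7]`. That molecule is a four-membered ring. The ring is made up of C4, C5, C1 and O7. C4 bears the isopropoxy group and one hydrogen, and it is joined to O7 and to C5. C5 and C1 are joined by the double bond of the left-hand drawing, and O7 links C1 back to C4. Two oxygen atoms therefore meet at C4 on the left: O7 in the ring and the isopropoxy oxygen outside it.

The right-hand structure has no ring. Its chain runs from the isopropoxy oxygen through C4, C5 and C1 to O7, which stands as the oxygen of an aldehyde group. On the right, O7 has C1 as its only bonded partner, and the isopropoxy oxygen is the one oxygen left on C4. In both drawings C5 stands between C4 and C1, and each of these three carbons carries one hydrogen. The isopropoxy group stays on C4, and no bond within that group changes.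

The step drawn here, read from left to right, is a four-electron ring opening of a 2H-oxete. Comparing the two drawings, O7-C4 breaks. O7-C1 rises to a double bond, C5-C4 rises to a double bond, and C1-C5 drops to a single bond. The drawings name the bonds; heights and positions along the path belong to the calculation.

Unless something else is named, an energy here is an electronic energy at B3LYP-D3(BJ)/def2-SVP in the gas phase, and a barrier is counted from the minimum at the reactant end of the path. Charges are IAO charges and bond orders are Wiberg bond orders in the IAO basis.

How long is O7-C4 partway up the climb? 27% into the stretch of the path in which the bonds change, the electronic energy at B3LYP-D3(BJ)/def2-SVP in the gas phase stands at 7.0 kcal/mol above the minimum at the reactant end of the path; O7-C4 is 1.77 Å long (bond order 0.62).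

Where does the transition state lie? The transition state lies at 51% of the stretch of the path in which the bonds change, and judged by how far the bond changes have come, the transition state is central.

How high is the barrier? The calculation gives a barrier of 9.4 kcal/mol in electronic energy above the minimum at the reactant end of the path at B3LYP-D3(BJ)/def2-SVP in the gas phase. Beside it stands a barrier of 11.9 kcal/mol in electronic energy above the minimum at the reactant end of the path at ωB97M-V/def2-TZVP//B3LYP-D3(BJ)/def2-SVP in the gas phase.

How many stages does the path have? The path has a single stage.

At which point has O7-C4 reached the middle of its change? O7-C4 is half changed at 49% of the stretch of the path in which the bonds change.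

And how long is O7-C4 past the saddle point? 99% into the stretch of the path in which the bonds change, the electronic energy at B3LYP-D3(BJ)/def2-SVP in the gas phase stands at 0.3 kcal/mol below the minimum at the reactant end of the path; O7-C4 is 2.34 Å long (bond order 0.11).

The point at 99% of that stretch is not the path's end: its energy stands 30.6 kcal/mol above the minimum at the product end of the path. The step has a -30.9 kcal/mol reaction energy in electronic energy between the minima at the two ends of the path at B3LYP-D3(BJ)/def2-SVP in the gas phase.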